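`C[CH:6]=[N+:8]=[N-:3].C[C:5](C)=[CH2:1]`

Five atoms make up the ring in which the bonds change: C6, N8 and N3 of one molecule, C5 and C1 of the other. The first partner, as written here, is the diazo compound `C[CH:6]=[N+:8]=[N-:3]`. Its three reacting atoms form an open chain, with the carbon C6 at one end, the central nitrogen N8 carrying the formal positive charge, and the terminal nitrogen N3 carrying the formal negative charge. C6 bears one methyl group and one hydrogen. The second partner is the alkene `C[C:5](C)=[CH2:1]`, whose double bond joins C5 to C1. C5 carries two methyl groups, and C1 is a methylene end with two hydrogens and no other group.

As drawn, the two ends of the chain add across the two ends of the alkene. C6-C5 forms and N3-C1 forms, in the same step, and these are the two new bonds. C6-N8 drops to a single bond, and C5-C1 drops to a single bond. No bond breaks outright in the drawn structures.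

The product is `C[C@@H:6]1[N:8]=[N:3][CH2:1][C:5]1(C)C`, a neutral ring of five atoms with no formal charges left. Going round it, one meets C6, N8, N3, C1 and C5, and then C6 again. N8 and N3 are adjacent ring atoms joined by a double bond. The methyl group of the diazo compound stays on C6, which also keeps its hydrogen and is drawn as a stereocentre. The two methyl groups stay on C5, now a ring carbon bonded to four carbons and a direct neighbour of C6. C1 remains a methylene group, now lying in the ring between N3 and C5.

As drawn, this reaction is a 1,3-dipolar cycloaddition of a diazo compound to an alkene; a card of that class is counted over 55 such reactions that we have computed ourselves, each with a path that joins its two ends; all of them are computed here along the path that bonds the substituted carbon of the alkene to the carbon end of the dipole, pair a diazo compound with a 1,1-disubstituted alkene, and vary in the group on the diazo carbon and in the second group on the carbon that bears a methyl group. Energies are electronic energies at ωB97M-V/def2-TZVP//B3LYP-D3(BJ)/def2-SVP in the gas phase; a barrier counts from the separated molecules. On the card the middle eight tenths of the barriers run from 13.5 kcal/mol to 24.3 kcal/mol, around a median of 18.8 kcal/mol. With each member left out in turn, the median of the others misses its barrier by 3.3 kcal/mol on the mean and comes within two kcal/mol for 47% of them. Made without this reaction, the estimate is 19.0 kcal/mol. The calculation gives a barrier of 18.6 kcal/mol. Against the card's middle eight tenths this barrier lies inside the span. At 0.4 kcal/mol too high, the estimate's miss is smaller than the card's mean error of 3.3 kcal/mol. At the saddle point, for C6-C5 eight of ten of the card's reactions have 2.23 Å to 2.31 Å, the card estimates 2.27 Å, and the calculation gives 2.29 Å; for N3-C1 eight of ten of the card's reactions have 2.04 Å to 2.27 Å, the card estimates 2.12 Å, and the calculation gives 2.24 Å. The saddle point is early, judged by how far the bond changes have come.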